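`Clc1cccc([N:8]=[N+:6]=[N-:7])c1.C/[CH:5]=[CH:3]/[N+](=O)[O-]`

In every member of this series the alkene `C/[CH:5]=[CH:3]/[N+](=O)[O-]` brings a nitro group on C3 and a methyl group on C5, and each of these two carbons also bears one hydrogen. The azide partner brings an aryl ring on N8. The reaction of the 3-chlorophenyl member, as drawn, is `Clc1cccc([N:8]=[N+:6]=[N-:7])c1.C/[CH:5]=[CH:3]/[N+](=O)[O-]>>C[C@@H:5]1[N:7]=[N:6][N:8](c2cccc(Cl)c2)[C@H:3]1[N+](=O)[O-]`. The azide chain runs from N8 through the central N6, which has a formal positive charge, to the terminal N7, which has a formal negative charge. The aryl-bearing N8 bonds to the nitro-bearing C3, and the terminal N7 bonds to the methyl-bearing C5. Two bonds form, N8-C3 and N7-C5. In the same step C3-C5 drops to a single bond and N8-N6 drops to a single bond. The product `C[C@@H:5]1[N:7]=[N:6][N:8](c2cccc(Cl)c2)[C@H:3]1[N+](=O)[O-]` has a ring of five atoms: C3, C5, N7, N6 and N8. The reacting atoms form a ring of five atoms at the transition state of each member as well.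

Only the group on N8 varies from member to member, and the substituent that makes the difference lies outside that ring. In the 3-chlorophenyl member, with the azide `[N-:7]=[N+:6]=[N:8]c1cccc(Cl)c1`, and in the 3-cyanophenyl member, with the azide `N#Cc1cccc([N:8]=[N+:6]=[N-:7])c1`, the substituent stands two ring bonds from the carbon that carries N8. In the 4-fluorophenyl member (`[N-:7]=[N+:6]=[N:8]c1ccc(F)cc1`), the 4-chlorophenyl member (`[N-:7]=[N+:6]=[N:8]c1ccc(Cl)cc1`) and the 4-cyanophenyl member (`N#Cc1ccc([N:8]=[N+:6]=[N-:7])cc1`) it stands three ring bonds from that carbon, directly across the aryl ring. Read by kind of group, the set holds one fluorine, two chlorines and two cyano groups, and chlorine and cyano each appear in both places. In every member the substituent is separated from N8 by the aryl ring, and the alkene partner is the same throughout.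

From the structures alone, one would expect the barrier to depend on how willingly the azide gives electrons to the alkene. The forecaster reasoned that only the aryl substituent differs, so that the ranking would be a ranking of electron withdrawal. Groups that withdraw electrons should raise the barrier, and those placed across the ring from N8 should hurt most. The forecaster judged that fluorine in the 4-fluorophenyl member would be the mildest group. Its inductive pull was thought to be largely offset by lone-pair donation back into the ring. The 4-chlorophenyl member should come next, with weaker back-donation and a stronger net pull. The forecaster expected that chlorine in the 3-chlorophenyl member would lose that compensation entirely and would give a barrier above that of its isomer. The cyano group was thought to be a much stronger acceptor than either halogen. The 3-cyanophenyl member should suffer from withdrawal through the ring, and the 4-cyanophenyl member should suffer most because its group would conjugate straight through to N8.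

One convention governs the energies that now enter: unless something else is named, an energy here is an electronic energy at ωB97M-V/def2-TZVP on geometries from B3LYP-D3(BJ)/def2-SVP in the gas phase and a barrier is counted from the separated molecules. The blind forecast that the barriers would rise in the order the 4-fluorophenyl member, the 4-chlorophenyl member, the 3-chlorophenyl member, the 3-cyanophenyl member and the 4-cyanophenyl member stays open: the calculation does not settle it: in rising order of the barrier in electronic energy above the separated molecules at ωB97M-V/def2-TZVP//B3LYP-D3(BJ)/def2-SVP in the gas phase: the 4-fluorophenyl member, 18.7 kcal/mol, and the 4-chlorophenyl member, 18.9 kcal/mol, and the 3-chlorophenyl member, 19.0 kcal/mol, and the 3-cyanophenyl member, 19.2 kcal/mol, and the 4-cyanophenyl member, 19.4 kcal/mol, about the same. Across the series the calculation arrives at a range of 0.7 kcal/mol between the lowest and the highest value of the barrier in electronic energy above the separated molecules at ωB97M-V/def2-TZVP//B3LYP-D3(BJ)/def2-SVP in the gas phase in the series.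

What else changes from member to member? The reaction energy is the first quantity to ask about. In rising order of the reaction energy in electronic energy between the separate, relaxed molecules of the two sides at ωB97M-V/def2-TZVP//B3LYP-D3(BJ)/def2-SVP in the gas phase: the 4-cyanophenyl member, -31.3 kcal/mol, and the 3-chlorophenyl member, -31.2 kcal/mol, and the 4-chlorophenyl member, -31.2 kcal/mol, and the 3-cyanophenyl member, -31.1 kcal/mol, and the 4-fluorophenyl member, -31.0 kcal/mol, about the same.

The geometry of the saddle point comes next, and with it the electron distribution. By bond order is meant the Wiberg bond order in the IAO basis, by charge the IAO charge, at B3LYP-D3(BJ)/def2-SVP. The transition state is early in all five members. For the pair of members whose substituent stands two ring bonds from the carbon carrying N8, N8-C3 at the transition state of the 3-chlorophenyl member, 2.12 Å, is longer than N7-C5, 2.02 Å, and N8-C3 at the transition state of the 3-cyanophenyl member, 2.12 Å, is longer than N7-C5, 2.02 Å. For the three members with the substituent directly across the ring, N8-C3 at the transition state of the 4-fluorophenyl member, 2.13 Å, is longer than N7-C5, 2.02 Å, N8-C3 at the transition state of the 4-chlorophenyl member, 2.13 Å, is longer than N7-C5, 2.02 Å, and N7-C5 at the transition state of the 4-cyanophenyl member, 2.02 Å, is shorter than N8-C3, 2.13 Å.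

The last quantity is the charge on a single atom, compared from member to member. The terminal nitrogen N7 carries a charge of -0.14 e on N7 at the transition state of the 3-chlorophenyl member, a charge of -0.15 e on N7 at the transition state of the 4-fluorophenyl member and a charge of -0.14 e on N7 at the transition state of the 4-chlorophenyl member. The two cyano members complete the set, with a charge of -0.13 e on N7 at the transition state of the 3-cyanophenyl member and a charge of -0.13 e on N7 at the transition state of the 4-cyanophenyl member.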